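`COC(=O)[N-:5][N+:7](C)=[CH2:2].Fc1ccccc1[C:4]#[CH:9]`

Two bonds have to be made here: C2-C9 and N5-C4. Nothing is drawn as breaking outright. I write the step down: `COC(=O)[N-:5][N+:7](C)=[CH2:2].Fc1ccccc1[C:4]#[CH:9]>>COC(=O)[N:5]1[N:7](C)[CH2:2][CH:9]=[C:4]1c1ccccc1F`. As drawn, from left to right, this step is a 1,3-dipolar cycloaddition of an azomethine imine to an alkyne.

C2-N7 drops to a single bond. C9-C4 goes from a triple to a double bond. Now I read the partners atom by atom. I start at C2 on the first partner. It is a methylene end, doubly bonded to N7. N7 carries a methyl group and the formal positive charge. N5 is bonded to N7, carries the formal negative charge and bears the methoxycarbonyl group. On the second partner, C9 is the terminal carbon and has its hydrogen. C4 carries the fluorophenyl ring, with the fluorine on the ring carbon next to the point of attachment.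

So C2 pairs with C9, and N5 pairs with C4. The product ring has five members. I walk round it: N5, N7, C2, C9, C4, and back to N5. The methyl group stays on N7. The methoxycarbonyl group stays on N5. The fluorophenyl ring stays on C4. I have the structures straight, and I commit to that atom pairing.

Now I fix my terms. The setting, unless another is named: electronic energy, B3LYP-D3(BJ)/def2-SVP, the gas phase, with a barrier measured from the complex of the two partners. The charges are IAO charges and the bond orders are of Wiberg's kind, in the IAO basis.

Where does the transition state lie? The transition state is reached at 21% of the stretch of the path in which the bonds change. I look at C2-C9 and N5-C4 there. 21% of the way along the stretch of the path in which the bonds change, the electronic energy at B3LYP-D3(BJ)/def2-SVP in the gas phase lies 10.9 kcal/mol above the complex of the two partners; C2-C9 measures 2.08 Å (bond order 0.39), N5-C4 measures 2.64 Å (0.14).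

How high is that climb? The calculation gives a barrier that comes to 10.9 kcal/mol above the complex of the two partners, in electronic energy at B3LYP-D3(BJ)/def2-SVP in the gas phase. A second calculation on the same structures gives a barrier that comes to 15.1 kcal/mol above the complex of the two partners, in electronic energy at ωB97M-V/def2-TZVP//B3LYP-D3(BJ)/def2-SVP in the gas phase.

How far have the bond changes come at that saddle point? Judged by how far the bond changes have come at the transition state, 26% on average (under 40% early, over 60% late), the transition state is early; the per cent of the stretch says where it lies on the way, which is another measure.

Do the two new bonds change together, or one after the other? Along the path N5-C4 lags behind C2-C9.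

Where along the stretch does each new bond reach its midway mark? C2-C9 is half changed at 25% of the stretch of the path in which the bonds change, and N5-C4 is half changed at 56% of that stretch. Along the path the bonds change in one stage.

I go back to C2-C9 and N5-C4 once again, further down the path. 50% of the way along the stretch of the path in which the bonds change, the electronic energy at B3LYP-D3(BJ)/def2-SVP in the gas phase lies 5.1 kcal/mol below the complex of the two partners; C2-C9 measures 1.57 Å (bond order 0.91), N5-C4 measures 2.21 Å (0.43). From the point at 50% of that stretch the energy has 47.2 kcal/mol yet to fall to the minimum at the product end of the path. The calculation finds a reaction energy of -52.3 kcal/mol between the minima at the two ends of the path, in electronic energy at B3LYP-D3(BJ)/def2-SVP in the gas phase.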